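Methyl azide, `C[N:1]=[N+:6]=[N-:9]`, carries its methyl group on N1; N6 stands in the middle of the chain, and N9 is the terminal nitrogen, bonded to N6 alone. The alkene `CS(=O)(=O)/[CH:2]=[CH:8]/C` bears a methylsulfonyl group on C2 and a methyl group on C8, one group at each end of the C2-C8 double bond. Either end of the azide can bond to either end of the alkene, and the fork lies in the pairing. In the methylsulfonyl-bearing carbon at substituted nitrogen path, N1-C2 and N9-C8 form and give `C[C@@H:8]1[N:9]=[N:6][N:1](C)[C@H:2]1S(C)(=O)=O`. In the methylsulfonyl-bearing carbon at terminal nitrogen path, N1-C8 and N9-C2 form and give `C[C@H:8]1[C@H:2](S(C)(=O)=O)[N:9]=[N:6][N:1]1C`. Each product is a ring of five atoms, N1, N6, N9, C2 and C8, with the methyl group staying on N1. In both, C2-C8 drops to a single bond and N1-N6 drops to a single bond. The two rings differ in which carbon stands next to N1.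

The forecaster reasoned that the sulfonyl group would pull electron density out of the double bond and leave C8 as the electrophilic carbon. It mistook N9 for the nucleophilic end, which in an azide is the substituted nitrogen, here N1, and so reasoned that N9 should attack C8. The forecaster argued that C2 would then meet N1, and that negative charge at C2 should be stabilised by the adjacent sulfonyl group. The forecaster thought that the methyl group on N1 would temper this preference without reversing it. The forecaster expected that the methylsulfonyl-bearing carbon at substituted nitrogen path would have the lower barrier, and it reasoned that the other path would lie above it by a definite gap.

The level is ωB97M-V/def2-TZVP//B3LYP-D3(BJ)/def2-SVP in the gas phase, the energies are given in electronic energy and a barrier is counted from the separated molecules, unless something else is named. On the ordering of the two barriers, the blind forecast that the methylsulfonyl-bearing carbon at substituted nitrogen path would have the lower barrier does not hold: the barrier in electronic energy above the separated molecules at ωB97M-V/def2-TZVP//B3LYP-D3(BJ)/def2-SVP in the gas phase on the methylsulfonyl-bearing carbon at terminal nitrogen path, 15.9 kcal/mol, is lower than that on the methylsulfonyl-bearing carbon at substituted nitrogen path, 17.1 kcal/mol. The blind forecast of 2.5 kcal/mol for the gap by which the methylsulfonyl-bearing carbon at substituted nitrogen path would lie below the other, both barriers taken in electronic energy above the separated molecules at ωB97M-V/def2-TZVP//B3LYP-D3(BJ)/def2-SVP in the gas phase, came out 3.7 kcal/mol too large.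

What do the two transition states look like? In each of them the reacting atoms form a ring of five atoms. N9-C8 at the transition state of the methylsulfonyl-bearing carbon at substituted nitrogen path, 2.03 Å, is shorter than N1-C2, 2.11 Å. N1-C8 at the transition state of the methylsulfonyl-bearing carbon at terminal nitrogen path, 2.07 Å, is shorter than N9-C2, 2.23 Å. How far have the new bonds come at these points? Bond orders are Wiberg bond orders in the IAO basis, at B3LYP-D3(BJ)/def2-SVP. N1-C2 has made 36% of its change in bond order at the transition state of the methylsulfonyl-bearing carbon at substituted nitrogen path, and N9-C8 has made 43% of its change in bond order. On the other path, N1-C8 has made 38% of its change in bond order at the transition state of the methylsulfonyl-bearing carbon at terminal nitrogen path, and N9-C2 has made 32% of its change in bond order. The transition state is early in both paths.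

With both saddle points described, the two barriers can be set side by side. The barrier in electronic energy above the separated molecules at ωB97M-V/def2-TZVP//B3LYP-D3(BJ)/def2-SVP in the gas phase of the methylsulfonyl-bearing carbon at terminal nitrogen path lies 1.2 kcal/mol below that of the methylsulfonyl-bearing carbon at substituted nitrogen path. The methylsulfonyl-bearing carbon at terminal nitrogen path is favoured over the methylsulfonyl-bearing carbon at substituted nitrogen path, of the paths computed. The levels tried divide on this verdict: some name this path and others name its rival. For the level that supplied the geometries, the barrier in electronic energy above the separated molecules at B3LYP-D3(BJ)/def2-SVP in the gas phase on the methylsulfonyl-bearing carbon at substituted nitrogen path, 9.0 kcal/mol, and that on the methylsulfonyl-bearing carbon at terminal nitrogen path, 9.4 kcal/mol, are about the same. The two ring products close the comparison: the reaction energy in electronic energy between the separate, relaxed molecules of the two sides at ωB97M-V/def2-TZVP//B3LYP-D3(BJ)/def2-SVP in the gas phase on the methylsulfonyl-bearing carbon at substituted nitrogen path, -29.6 kcal/mol, is higher than that on the methylsulfonyl-bearing carbon at terminal nitrogen path, -32.6 kcal/mol.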